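Student: Which bonds have to be made and broken in this step, `C[C:9]1(C)[C:7](=O)[CH:4]=[C:8]1N>>C[C:9](C)=[C:8](N)[CH:4]=[C:7]=O`, and what does each reacting atom carry?

Tutor: Start with C9-C7, the one bond that breaks, and with C9-C8, C8-C4 and C7-C4, which change their order. A carbon-carbon bond breaks, two carbon-carbon single bonds become double bonds and a carbon-carbon double bond becomes a single bond: this pattern the step shares with the other members of its class, steps that start from one molecule, all from a public data set, all recomputed at one level. The sorting looks at the changing bonds and at which of them share an atom, at nothing beyond in the molecule; the members hold up to 10 non-hydrogen atoms.

Now look at the left side of the arrow. The reactant is a cyclobutenone, a ring of four carbon atoms that runs C9, C7, C4, C8 and back to C9. C7 is the carbonyl carbon, with its oxygen doubly bonded, and its ring neighbours are C9 and C4. C4 bears one hydrogen and is joined to C8 by the ring's double bond. C8 carries a primary amino group. C9 is a quaternary ring carbon, with two methyl groups, and it stands between C7 and C8. Every atom is drawn without a formal charge.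

C9-C7 breaks, and the ring opens. C9-C8 rises to a double bond, C8-C4 drops to a single bond, and C7-C4 rises to a double bond. The product is an open-chain ketene: C7 now bears two double bonds, one to its oxygen and one to C4, and a new alkene joins the dimethyl-bearing C9 to the amino-bearing C8.

In this class one molecule passes through the saddle point; its barriers here are measured from the minimum at the reactant end of the path, at B3LYP-D3(BJ)/def2-SVP, on that level's own geometries and harmonic frequencies, the gas ideal at 1 atm, 298.15 K. Three terms lead from the electronic barrier to the free energy of activation: zero-point energy, thermal enthalpy, and minus the temperature times the entropy, each as a change. The electronic barrier of this step, 26.8 kcal/mol, becomes 25.3 kcal/mol in free energy: the correction amounts to -1.5 kcal/mol. Counted over 35 of the class's steps, the correction has a median of -1.6 kcal/mol; the middle four fifths reach from -2.6 kcal/mol to -1.0 kcal/mol; the step told here lies inside that range. With only the electronic barrier of a further step in hand: take off 1.6 kcal/mol, keep 1.0 kcal/mol as margin; at least four of five counted steps lay inside. What the median correction gives here, 25.2 kcal/mol, misses the computed 25.3 kcal/mol by 0.1 kcal/mol: inside the margin.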